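Which groups sit at the reacting atoms? The step as drawn is `[CH:4]#[N+:6][CH2-:9].CCC(=O)[C:1](C)=[CH2:8]>>CCC(=O)[C@:1]1(C)[CH2:9][N:6]=[CH:4][CH2:8]1`. C1 carries a methyl group and the ketone carbonyl, and its alkene partner C8 is a bare methylene end. In the other molecule, C9 is a methylene end with the formal negative charge, bonded to the positively charged N6. C4 is the terminal carbon, joined to N6 by the triple bond.

The step drawn here, read from left to right, is a 1,3-dipolar cycloaddition of a nitrile ylide to an alkene.

Which bonds change? Two bonds form, C4-C8 and C9-C1, the double bond C8-C1 drops to a single bond, and the triple bond C4-N6 drops to a double bond. The product holds a five-membered ring with one nitrogen.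

What height should the barrier have? The forecaster reasoned that the ylide would be an electron-rich dipole and the alkene beside the ketone an electron-poor partner, so the frontier orbitals should match well. It reasoned that attack of C9 on the doubly substituted C1 should raise the barrier. Bending the dipole away from linear would add a further cost.

What should the step release? The forecaster expected energy to be set free because it thought a high-energy ylide would trade its pi bonds for new sigma bonds in a five-membered ring.

How high is the climb? For all that comes now, the level is ωB97M-V/def2-TZVP//B3LYP-D3(BJ)/def2-SVP in the gas phase, the energies are given in electronic energy and a barrier is counted from the separated molecules, unless something else is named. The calculation places the step at a barrier of 2.9 kcal/mol in electronic energy above the separated molecules at ωB97M-V/def2-TZVP//B3LYP-D3(BJ)/def2-SVP in the gas phase. The blind forecast of 10.0 kcal/mol for the barrier in electronic energy above the separated molecules at ωB97M-V/def2-TZVP//B3LYP-D3(BJ)/def2-SVP in the gas phase came out 7.1 kcal/mol too high.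

What does each kind of energy make of this climb? Zero-point energy comes in next, and the step shows a barrier of 4.4 kcal/mol in electronic energy with zero-point energy above the separated molecules at ωB97M-V/def2-TZVP//B3LYP-D3(BJ)/def2-SVP in the gas phase. Enthalpy brings a barrier of 3.8 kcal/mol in enthalpy above the separated molecules at ωB97M-V/def2-TZVP//B3LYP-D3(BJ)/def2-SVP in the gas phase. Free energy brings a barrier of 16.2 kcal/mol in free energy (harmonic, 1 atm) above the separated molecules at ωB97M-V/def2-TZVP//B3LYP-D3(BJ)/def2-SVP in the gas phase. The standard state then changes, and the step shows a barrier of 14.3 kcal/mol in free energy (harmonic, 1 M) above the separated molecules at ωB97M-V/def2-TZVP//B3LYP-D3(BJ)/def2-SVP in the gas phase.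

The treatment of low modes after Grimme places each vibration's entropy between that of a harmonic oscillator and that of a free rotor, closer to the rotor the softer the vibration, while zero-point energy and enthalpy stay harmonic. This treatment yields a barrier of 16.5 kcal/mol in free energy (low modes after Grimme, 1 atm) above the separated molecules at ωB97M-V/def2-TZVP//B3LYP-D3(BJ)/def2-SVP in the gas phase. With the other standard state, the step shows a barrier of 14.6 kcal/mol in free energy (low modes after Grimme, 1 M) above the separated molecules at ωB97M-V/def2-TZVP//B3LYP-D3(BJ)/def2-SVP in the gas phase.

From where is the climb counted? The partners also form a complex, and that minimum is a second zero. The calculation reports a barrier of 8.2 kcal/mol in electronic energy above the complex of the two partners at ωB97M-V/def2-TZVP//B3LYP-D3(BJ)/def2-SVP in the gas phase. Beside it stands a barrier of 11.0 kcal/mol in free energy (harmonic, 1 atm) above the complex of the two partners at ωB97M-V/def2-TZVP//B3LYP-D3(BJ)/def2-SVP in the gas phase.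

How far apart do the two zeros lie? Counted from the complex of the two partners the barrier in electronic energy at B3LYP-D3(BJ)/def2-SVP in the gas phase is 6.3 kcal/mol higher than counted from the separated molecules. One caution: in a basis of this size each partner borrows the other's basis functions once the two are close, which lowers the complex and the transition state by a few kcal/mol against the separated molecules (basis-set superposition).

Where does the step lead? The path ends with a reaction energy that comes to -68.2 kcal/mol in electronic energy between the minima at the two ends of the path at ωB97M-V/def2-TZVP//B3LYP-D3(BJ)/def2-SVP in the gas phase. The geometry method gives a reaction energy that comes to -60.3 kcal/mol in electronic energy between the minima at the two ends of the path at B3LYP-D3(BJ)/def2-SVP in the gas phase. The step also has a reaction energy that comes to -74.1 kcal/mol in electronic energy between the separate, relaxed molecules of the two sides at ωB97M-V/def2-TZVP//B3LYP-D3(BJ)/def2-SVP in the gas phase. The blind forecast of -58.0 kcal/mol for the reaction energy in electronic energy between the separate, relaxed molecules of the two sides at ωB97M-V/def2-TZVP//B3LYP-D3(BJ)/def2-SVP in the gas phase came out 16.1 kcal/mol too high.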